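`C[C:1](=O)[O:4]/[CH:9]=[C:8](/CC#N)[C:6](C)=[O:2]>>C[C:1](=O)[O:2]/[C:6](C)=[C:8](/CC#N)[CH:9]=[O:4]`

`COC/[C:8](=[CH:9]/[O:4][C:1](C)=O)[C:6](C)=[O:2]>>COC/[C:8]([CH:9]=[O:4])=[C:6](\C)[O:2][C:1](C)=O`

As drawn, from left to right, either reaction is a 1,5-shift of an acyl group between the two oxygens of an enol ester of a 1,3-dicarbonyl compound.

The single change between the two structures is the group on C8: the cyanomethyl member carries a cyanomethyl group there, the methoxymethyl member a methoxymethyl group. Everything else in the two drawings is common to both. Each starting material is an enol acetate: C9 bears one hydrogen and the acetate oxygen O4, and is double-bonded to C8. C8 also holds C6, the carbon of a methyl ketone with its carbonyl oxygen O2. In both members the acetyl carbon C1 is the atom that changes partners: the bond O2-C1 forms and the bond O4-C1 breaks. The rest of the frame rearranges in the same step: C8-C9 drops to a single bond, C6-C8 rises to a double bond, C9-O4 rises to a double bond, and O2-C6 drops to a single bond. The varied group sits on C8, an atom that keeps all three of its neighbours; it is next to C6 and C9, and two bonds from O2 and from O4. Each product is an enol acetate of the other carbonyl: O2 carries the acetyl group on C6, which keeps its methyl, and C9 with O4 is an aldehyde.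

Which barrier is the lower is said only for gaps over 1.0 kcal/mol; one set of geometries, from the gas phase, serves both media; every barrier below is an electronic energy at B3LYP-D3(BJ)/def2-SVP; a barrier means, for both members, the height above the reactant at its lowest located minimum.

The barriers in the gas phase are 18.0 kcal/mol for the cyanomethyl member and 16.0 kcal/mol for the methoxymethyl member: the two lie 2.0 kcal/mol apart, and the methoxymethyl member has the lower barrier.

In a conductor-like polarizable continuum model of acetonitrile the barrier is 18.0 kcal/mol for the cyanomethyl member and 16.4 kcal/mol for the methoxymethyl member: the methoxymethyl member has the lower barrier, by 1.6 kcal/mol.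

Going from the gas phase to the conductor-like model of acetonitrile, the barrier of the cyanomethyl member moves by 0.0 kcal/mol, that of the methoxymethyl member by +0.4 kcal/mol; the methoxymethyl member's barrier less the cyanomethyl member's makes a gap of -2.0 kcal/mol before the change and of -1.6 kcal/mol after, a move of 0.4 kcal/mol.

Taking the counted pairs of the class together, 311 pairs of 235 reactions, barriers move by 0.5 kcal/mol in the median, gaps by 0.3 kcal/mol, each taken without its sign; in eight of ten pairs the gap moves by 0.8 kcal/mol at most; among the 175 pairs with a called gap in the gas phase the order is the same in the conductor-like model of acetonitrile for 149, the other way round for none and too close to call for 26; this pair is among those counted.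

Where a further pair of the class comes in, the estimate of the gap in the conductor-like model of acetonitrile is the gap in the gas phase, to within 0.8 kcal/mol in eight cases of ten; a single barrier moves further, though by less than twice as much: 0.5 kcal/mol in the median against 0.3 kcal/mol; these numbers leave aside how near the continuum model comes to the truth.

This pair's gap moves by 0.4 kcal/mol, within the allowance of 0.8 kcal/mol; the pair's order holds: the methoxymethyl member has the lower barrier in the gas phase and in the conductor-like model of acetonitrile.

How often such an estimate holds was counted on some computed cases of the class; for further cases it may hold less often.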